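`CC(=O)c1ccc([C@H:2]2[CH:7]=[C:4](C(F)(F)F)[O:9]2)cc1`

A: Start with the reactant as drawn. It holds a four-membered ring of one oxygen and three carbons.

B: Which groups sit on that ring?

A: C2 carries a hydrogen and a benzene ring, and that benzene ring has an acetyl group para to C2. C4 carries the trifluoromethyl group. C7 carries one hydrogen and is double-bonded to C4. O9 is bonded to both C2 and C4.

B: And the other side of the arrow?

A: The step as drawn is `CC(=O)c1ccc([C@H:2]2[CH:7]=[C:4](C(F)(F)F)[O:9]2)cc1>>CC(=O)c1ccc(/[CH:2]=[CH:7]/[C:4](C(F)(F)F)=[O:9])cc1`.

B: What changes between the two drawings?

A: O9-C2 breaks. O9-C4 rises to a double bond, C7-C2 rises to a double bond, and C4-C7 drops to a single bond. In the product, C4 is a ketone carbon that keeps the trifluoromethyl group, and C2 keeps the benzene ring.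

A: As drawn, from left to right, this step is a four-electron ring opening of a 2H-oxete.

B: Then what is open? How high is the saddle point above the reactant? How far does that number move when the level changes on the same structures? What does a continuum medium do to it? And where does the step end?

A: Take the height first: barriers are counted from the reactant at its lowest located minimum; unless something else is named they are given in electronic energy, in the gas phase, at ωB97M-V/def2-TZVP//B3LYP-D3(BJ)/def2-SVP. The calculation gives a barrier in electronic energy above the reactant at its lowest located minimum at ωB97M-V/def2-TZVP//B3LYP-D3(BJ)/def2-SVP in the gas phase that comes to 20.5 kcal/mol.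

B: And the other levels, on those same structures?

A: Keeping the structures of the saddle point and of the minima on both sides as B3LYP-D3(BJ)/def2-SVP gave them, the barrier in electronic energy above the reactant at its lowest located minimum in the gas phase is 16.3 kcal/mol at B3LYP-D3(BJ)/def2-SVP, 14.0 kcal/mol at B3LYP-D3(BJ)/def2-TZVP, 18.5 kcal/mol at PBE0-D3(BJ)/def2-TZVP, 20.2 kcal/mol at ωB97X-D/def2-TZVP and 20.5 kcal/mol at ωB97M-V/def2-TZVP.

B: Count each one against the level that produced the geometries. What is the shift?

A: Going from B3LYP-D3(BJ)/def2-SVP to B3LYP-D3(BJ)/def2-TZVP//B3LYP-D3(BJ)/def2-SVP, in electronic energy in the gas phase, lowers the barrier, counted from the reactant at its lowest located minimum, by 2.3 kcal/mol. For the next functional, going from B3LYP-D3(BJ)/def2-SVP to PBE0-D3(BJ)/def2-TZVP//B3LYP-D3(BJ)/def2-SVP, in electronic energy in the gas phase, raises the barrier, counted from the reactant at its lowest located minimum, by 2.2 kcal/mol. The remaining shift on hand is this one: going from B3LYP-D3(BJ)/def2-SVP to ωB97X-D/def2-TZVP//B3LYP-D3(BJ)/def2-SVP, in electronic energy in the gas phase, raises the barrier, counted from the reactant at its lowest located minimum, by 3.9 kcal/mol.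

B: Now the medium. What do the continuum models do to the barrier at the level of the geometries?

A: Going from the gas phase to a conductor-like polarizable continuum model of acetonitrile at B3LYP-D3(BJ)/def2-SVP, in electronic energy, lowers the barrier, counted from the reactant at its lowest located minimum, by 2.1 kcal/mol. With the second model of that solvent, going from the gas phase to the SMD (solvation model based on density) continuum model of acetonitrile at B3LYP-D3(BJ)/def2-SVP, in electronic energy, lowers the barrier, counted from the reactant at its lowest located minimum, by 2.1 kcal/mol.

B: And the other solvent?

A: Going from the gas phase to a conductor-like polarizable continuum model of toluene at B3LYP-D3(BJ)/def2-SVP, in electronic energy, lowers the barrier, counted from the reactant at its lowest located minimum, by 1.1 kcal/mol. With its second model, going from the gas phase to the SMD (solvation model based on density) continuum model of toluene at B3LYP-D3(BJ)/def2-SVP, in electronic energy, lowers the barrier, counted from the reactant at its lowest located minimum, by 1.1 kcal/mol.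

B: Where does the step lead?

A: The step shows a -33.0 kcal/mol reaction energy in electronic energy between the minima at the two ends of the path at B3LYP-D3(BJ)/def2-SVP in the gas phase. The calculation finds a -27.3 kcal/mol reaction energy in electronic energy between the minima at the two ends of the path at ωB97M-V/def2-TZVP//B3LYP-D3(BJ)/def2-SVP in the gas phase.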